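The step is drawn as `COC(OC)[CH2:9][OH:8].C[N:5]=[CH2:1]>>COC(OC)[CH:9]=[O:8].C[NH:5][CH3:1]`. As drawn, from left to right, this step is an uncatalysed transfer of two hydrogens from an alcohol to an imine. The alcohol `COC([CH2:9][OH:8])OC` carries its hydroxyl group on C9, a methylene carbon that bears H9 and one further hydrogen and is bonded to a carbon with two methoxy groups and one hydrogen. O8 is bonded to C9 and H8 alone. The imine `[CH2:1]=[N:5]C` has a methylene end at C1 and a methyl group on N5, with C1 and N5 joined by a double bond. On the product side stand the aldehyde `COC([CH:9]=[O:8])OC`, whose carbonyl carbon C9 bears one hydrogen, and dimethylamine `C[NH:5][CH3:1]`, in which N5 carries two methyl groups and the former H8. All four molecules are drawn neutral. Two bonds break, H9-C9 and O8-H8, and two bonds are new, H9-C1 and H8-N5. H9 passes from C9 to C1, and H8 passes from O8 to N5: the two hydrogens leave adjacent atoms of the alcohol and land on adjacent atoms of the imine. C9-O8 rises to a double bond, and C1-N5 drops to a single bond. On the product side C1 is a methyl carbon, with the former H9 as one of its three hydrogens. Both levels are run on one set of geometries, from B3LYP-D3(BJ)/def2-SVP; reaction energies are differences between the separate, relaxed molecules of the two sides; all energies are electronic energies in the gas phase. For this step the calculation gives a reaction energy of -1.0 kcal/mol at M06-2X/def2-TZVP and of -2.3 kcal/mol at ωB97M-V/def2-TZVP: a shift of -1.3 kcal/mol. In this class, with 168 steps counted, the same change of level shifts the reaction energy by -1.2 kcal/mol in the median, by -1.6 kcal/mol to -0.9 kcal/mol in eight of ten; this step is among those counted and lies inside that span. For a further step of this class, its reaction energy at M06-2X/def2-TZVP less 1.2 kcal/mol stands for the one at ωB97M-V/def2-TZVP; 0.4 kcal/mol is the margin, that span's farthest reach from its median; such a margin covers the move from one level to the other and says nothing of the error left at the second. Applied to this step, the rule turns -1.0 kcal/mol into -2.2 kcal/mol (less 1.2 kcal/mol), where ωB97M-V/def2-TZVP gives -2.3 kcal/mol; the two values lie 0.1 kcal/mol apart, inside the margin.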